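A: Start from the drawing, `C[C:2](=[CH2:6])[O:7][CH2:9]/[CH:5]=[CH:3]/C(F)(F)F`. C2 bears a methyl group, the methylene end C6 and the oxygen O7. O7 is joined to C9, C9 to C5, and C5 to C3, which bears the trifluoromethyl group.

B: And what has to change to reach `C[C:2]([CH2:6][C@@H:3](C(F)(F)F)[CH:5]=[CH2:9])=[O:7]`?

A: C6-C3 forms and O7-C9 breaks. C2-O7 rises to a double bond, as does C9-C5. C6-C2 drops to a single bond, and so does C5-C3. The reacting atoms form a ring of six atoms at the transition state, in the boat shape.

B: What would one say about the height before seeing any energy?

A: The forecaster reasoned that the methyl group on C2 should ease the climb slightly. It reasoned that the trifluoromethyl group on C3 would pull electron density away from the carbon that receives the new bond, and that this should make the climb harder. The forecaster thought the boat shape would cost extra against a chair. For the reaction energy, the forecaster argued that trading a carbon-oxygen single bond and a carbon-carbon double bond for a carbonyl group and a carbon-carbon single bond should release energy. It reasoned that a ketone and a trifluoromethyl group on a saturated carbon would add to that.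

B: Then fix the convention.

A: Here it is: energies are given in electronic energy at ωB97M-V/def2-TZVP//B3LYP-D3(BJ)/def2-SVP in the gas phase, unless something else is named, and a barrier is counted from the reactant at its lowest located minimum. For this saddle point the calculation gives a 36.0 kcal/mol barrier in electronic energy above the reactant at its lowest located minimum at ωB97M-V/def2-TZVP//B3LYP-D3(BJ)/def2-SVP in the gas phase.

B: And the verdict on the height?

A: The blind forecast of 34.0 kcal/mol for the barrier in electronic energy above the reactant at its lowest located minimum at ωB97M-V/def2-TZVP//B3LYP-D3(BJ)/def2-SVP in the gas phase came out 2.0 kcal/mol too low, which counts as a hit.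

B: The reaction energy?

A: Across the step, the blind forecast of -21.0 kcal/mol for the reaction energy in electronic energy between the separate, relaxed molecules of the two sides at ωB97M-V/def2-TZVP//B3LYP-D3(BJ)/def2-SVP in the gas phase came out 0.9 kcal/mol too high, which counts as a hit.

B: Is there another starting point for the count?

A: Yes, the end of the path itself, which yields a 35.5 kcal/mol barrier in electronic energy above the minimum at the reactant end of the path at ωB97M-V/def2-TZVP//B3LYP-D3(BJ)/def2-SVP in the gas phase.

B: Now keep the geometries and change the level.

A: With the saddle point and the minima on both sides kept as optimised at B3LYP-D3(BJ)/def2-SVP, the barrier in electronic energy above the reactant at its lowest located minimum in the gas phase comes to 29.2 kcal/mol at B3LYP-D3(BJ)/def2-SVP, 32.6 kcal/mol at PBE0-D3(BJ)/def2-TZVP, 36.2 kcal/mol at ωB97X-D/def2-TZVP and 36.0 kcal/mol at ωB97M-V/def2-TZVP.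

B: What do the continuum models of a solvent do?

A: For acetonitrile, going from the gas phase to the SMD (solvation model based on density) continuum model of acetonitrile at B3LYP-D3(BJ)/def2-SVP, in electronic energy, moves the barrier, counted from the reactant at its lowest located minimum, by 0.5 kcal/mol, which counts as about the same. For toluene, going from the gas phase to the SMD (solvation model based on density) continuum model of toluene at B3LYP-D3(BJ)/def2-SVP, in electronic energy, moves the barrier, counted from the reactant at its lowest located minimum, by 0.2 kcal/mol, which counts as about the same.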